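What happens in this step, bond by bond, and what can its barrier tell me about the next step of its kind?

Let us begin with the groups on the reacting atoms, in the reaction as drawn: `C[n:3]1[n:9][n:1][c:7](-c2ccc(C3CC3)cc2)[n:2]1>>C[N-:3][N+:2]#[C:7]c1ccc(C2CC2)cc1.[N:9]#[N:1]`. A methyl group sits on N3, and a phenyl ring sits on C7; that phenyl ring carries a cyclopropyl group in the para position. The step drawn here, read from left to right, is a loss of dinitrogen from a 2,5-disubstituted tetrazole to a nitrile imine.

Now take the reactant in detail. Its central ring is five-membered, with four nitrogen atoms and one carbon atom. Going round it, you meet N3, N9, N1, C7 and N2, and N2 is bonded back to N3. So N3, the nitrogen with the methyl group, has N9 and N2 as ring neighbours, while C7 has N1 and N2. N9 and N1 stand side by side and bear no substituent, and N2 bears none either. The whole molecule is drawn with no formal charge.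

Two ring bonds break in this step: C7-N1 and N3-N9. They are the two bonds that tie the pair N9 and N1 to the rest of the ring. With both gone, the ring is open, and one molecule on the left becomes two on the right. N9 and N1 are now joined by a triple bond and make up dinitrogen. In the other product, C7 is joined to N2 by a triple bond and keeps its phenyl ring; N2 bears a formal positive charge, and N3, bonded to N2 and carrying the methyl group, bears a formal negative charge. The phenyl ring and the cyclopropyl group take no part in any bond change as drawn.

Gas phase, electronic energies, barriers from the reactant at its lowest located minimum; the geometries come from B3LYP-D3(BJ)/def2-SVP. This step's barrier is 44.0 kcal/mol at B3LYP-D3(BJ)/def2-SVP and 40.2 kcal/mol at B3LYP-D3(BJ)/def2-TZVP: it moves by -3.8 kcal/mol. That move has a median of -3.5 kcal/mol in its class (125 steps computed alike) and runs from -3.8 kcal/mol to -3.2 kcal/mol in eight of ten: this step lies at the lower edge of that span. Add the class's median to a barrier at B3LYP-D3(BJ)/def2-SVP: in eight of ten or more of these steps the sum lay within 0.3 kcal/mol of the barrier at B3LYP-D3(BJ)/def2-TZVP; on a next step of the class allow for as much. Tried on this step: 40.5 kcal/mol expected, 40.2 kcal/mol found at B3LYP-D3(BJ)/def2-TZVP: off by 0.3 kcal/mol, inside the allowance.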